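Take `CO/[CH:2]=[CH:5]/[CH:9]=[O:3].C[C:4]1=[CH:8]C1>>CO[C@H:2]1[CH:5]=[CH:9][O:3][C@H:8]2C[C@@:4]12C`. On the left, C2 carries a methoxy group and is tied through C5 and C9 to O3, the aldehyde oxygen. The second molecule is a three-membered ring with a methyl group on one of its alkene carbons. That carbon is C4, and its neighbour C8 carries a hydrogen. C2-C4 forms and O3-C8 forms. C5-C9 rises to a double bond. C2-C5 drops to a single bond, C9-O3 drops to a single bond and C4-C8 drops to a single bond. The product holds a six-membered ring fused to the three-membered ring. As drawn, from left to right, this step is a hetero-Diels-Alder reaction of a heterodiene with an alkene. The ring that holds the reacting double bond sits under the diene's two inner atoms, and the group on that ring's reacting carbon points away from them.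

How high is the barrier of this step? And when a chemist asks for that height, which kind of energy is the answer written in? For this step, energies are given in electronic energy at ωB97M-V/def2-TZVP//B3LYP-D3(BJ)/def2-SVP in the gas phase and a barrier is counted from the separated molecules, unless something else is named. The saddle point shows a barrier of 17.5 kcal/mol above the separated molecules, in electronic energy at ωB97M-V/def2-TZVP//B3LYP-D3(BJ)/def2-SVP in the gas phase.

What happens to that figure once the molecules are allowed their zero-point vibrations? With that term in, the step has a barrier of 19.1 kcal/mol above the separated molecules, in electronic energy with zero-point energy at ωB97M-V/def2-TZVP//B3LYP-D3(BJ)/def2-SVP in the gas phase. Where does enthalpy put it? The step has a barrier of 18.1 kcal/mol above the separated molecules, in enthalpy at ωB97M-V/def2-TZVP//B3LYP-D3(BJ)/def2-SVP in the gas phase.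

Two molecules become one here, and free energy is the kind a synthetic chemist reaches for when planning a reaction. How does the step look in those terms? The calculation finds a barrier of 32.6 kcal/mol above the separated molecules, in free energy (harmonic, 1 atm) at ωB97M-V/def2-TZVP//B3LYP-D3(BJ)/def2-SVP in the gas phase. What does a different treatment of the low modes do? That treatment brings a barrier of 32.8 kcal/mol above the separated molecules, in free energy (low modes after Grimme, 1 atm) at ωB97M-V/def2-TZVP//B3LYP-D3(BJ)/def2-SVP in the gas phase.

One choice remains. The standard state of a free energy for dissolved molecules is the fixed concentration at which each one is counted, where the standard state for a gas fixes a pressure. On that footing the harmonic treatment carries a barrier of 30.7 kcal/mol above the separated molecules, in free energy (harmonic, 1 M) at ωB97M-V/def2-TZVP//B3LYP-D3(BJ)/def2-SVP in the gas phase. The low-mode treatment carries a barrier of 30.9 kcal/mol above the separated molecules, in free energy (low modes after Grimme, 1 M) at ωB97M-V/def2-TZVP//B3LYP-D3(BJ)/def2-SVP in the gas phase.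

Where does the step lead? It ends at the fused product `CO[C@H]1C=CO[C@H]2C[C@@]12C`. The step has a -42.0 kcal/mol reaction energy between the minima at the two ends of the path, in electronic energy at ωB97M-V/def2-TZVP//B3LYP-D3(BJ)/def2-SVP in the gas phase. The path shows a -38.6 kcal/mol reaction energy between the minima at the two ends of the path, in electronic energy at B3LYP-D3(BJ)/def2-SVP in the gas phase.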